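The step as drawn, `COC(C[CH2:4][C:8](=O)[CH:9]=[N+:5]=[N-:2])OC>>COC(C[CH2:4][CH:9]=[C:8]=O)OC.[N:5]#[N:2]`, has a ketone carbonyl at C8, flanked by the methylene carbon C4 of the chain and by C9, which carries one hydrogen and the diazo group, with N5 bonded to C9 and N2 at the terminus. The step drawn here, read from left to right, is a Wolff rearrangement. The reactant `COC(C[CH2:4][C:8](=O)[CH:9]=[N+:5]=[N-:2])OC` is a diazo ketone whose chain runs from C4 through one further methylene group to a carbon bearing two methoxy groups, a dimethyl acetal. The products are the ketene `COC(C[CH2:4][CH:9]=[C:8]=O)OC` and dinitrogen `[N:5]#[N:2]`. Two bonds break and one forms: C9-N5 and C4-C8 break, and C4-C9 is the new bond. C4 passes from C8 to C9, taking the chain with it. C8-C9 rises to a double bond, and N5-N2 rises to a triple bond in the departing dinitrogen. In the ketene, C8 is bonded to its oxygen and to C9, while C9 bears the hydrogen and C4. The level is B3LYP-D3(BJ)/def2-SVP throughout, and the kind of energy is electronic; a solvent model enters by single points alone, on the geometries optimised in the gas phase; a barrier is counted from the reactant at its lowest located minimum. The barrier of this step is 43.0 kcal/mol in a conductor-like polarizable continuum model of acetonitrile, 43.1 kcal/mol in the SMD (solvation model based on density) continuum model of acetonitrile: the change of model shifts the barrier by +0.1 kcal/mol. In the class as counted, 110 steps, the shift of the barrier has +0.6 kcal/mol as its median and +0.3 kcal/mol to +0.8 kcal/mol as the span of eight in ten; this step is one of the counted; it lies below that span. Should a further step of the class come up, add 0.6 kcal/mol to the value in the conductor-like model of acetonitrile, and the result estimates that step's barrier in the SMD model of acetonitrile; the margin on that is 0.3 kcal/mol (so far does the span reach from its median); the margin is as wide as the shift scatters in the class and says nothing of a model's accuracy. Taking this step as the case, 43.0 kcal/mol plus 0.6 kcal/mol is 43.6 kcal/mol; the calculation in the SMD model of acetonitrile gives 43.1 kcal/mol, and that leaves 0.5 kcal/mol, outside the margin; the barrier in the conductor-like model of acetonitrile, left as it is, lies 0.1 kcal/mol from the value computed in the SMD model of acetonitrile: nearer than the rule's estimate. On the same geometries the more reliable ωB97M-V/def2-TZVP puts this step's gas-phase barrier 8.9 kcal/mol lower than B3LYP-D3(BJ)/def2-SVP does.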